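One bond has to be broken in `C[C:6]1=[CH:2][O:9][CH2:7]1>>C[C:6]([CH:2]=[O:9])=[CH2:7]`, namely O9-C7, and no bond has to be made between atoms that were apart. The reactant as drawn is a ring of four atoms, and the product is an open chain. Going round the ring, C6 carries the methyl group and stands in a double bond to C2; C2 carries one hydrogen and a single bond to O9; O9 is joined by a single bond to C7; and C7, a methylene carbon, is joined by a single bond back to C6. O9 is thus bonded to two carbons, C2 and C7. In the product O9 is bonded to C2 alone, and C2, still with its hydrogen, is an aldehyde carbon.

O9-C7 breaks. O9-C2 rises to a double bond. C6-C7 rises to a double bond, and C7 becomes the methylene end of a carbon-carbon double bond. C2-C6 drops to a single bond, and it is the link between the two double bonds of the product. Every bond of the ring is touched: one is lost, two gain an order and one gives an order up. The methyl group on C6 stands outside this: its bond to C6 is the same on both sides, and no hydrogen changes its carbon. The bookkeeping closes: the reactant has one double bond, the product two, and the lost ring bond makes up the difference. Nothing else takes part: one molecule turns into an isomer of itself in this single step.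

How high is the barrier on the way from the ring to the open chain? No structure was relaxed in a solvent: each number there rests on single points at the gas-phase geometries and is set against the gas phase; energies are electronic, at B3LYP-D3(BJ)/def2-SVP, the barrier counted from the minimum at the reactant end of the path; 0.5 kcal/mol or less counts as about the same. The calculation finds a barrier of 27.6 kcal/mol in the gas phase for this ring opening. In the conductor-like model acetonitrile lowers the barrier by 1.0 kcal/mol and toluene lowers it by 0.5 kcal/mol: the second counts as about the same as in the gas phase. In SMD acetonitrile lowers the barrier by 0.4 kcal/mol and toluene leaves it unchanged to the tenth of a kcal/mol: both count as about the same as in the gas phase. Between the conductor-like model and SMD the barrier differs most for acetonitrile: by 0.6 kcal/mol, SMD's being the higher. The charges are IAO charges. The labelled atoms are C2, C6, C7 and O9, the atoms of the drawn ring, and the bonds that change at them are O9-C7, O9-C2, C6-C7 and C2-C6. Signs aside, the labelled atoms bear 0.17 e more charge at the transition state than at the reactant end of the path. Of every 100 steps computed alike whose labelled atoms bear over 0.10 e more charge, signs aside, at the transition state, acetonitrile in the conductor-like model lowers the barrier in 64, leaves it about the same in 20 and raises it in 16: this step is one of the 64 with the lower barrier; in SMD acetonitrile leaves this step's barrier about the same.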